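`C[N:5]([SiH3:8])[C:4](C(F)F)=[O:1]`

On the left-hand side, N5 carries a methyl group and a silyl group, Si8 with its three hydrogens, and the neighbouring carbon C4 carries the carbonyl oxygen O1 and a difluoromethyl group, whose carbon bears two fluorines and one hydrogen. The step as drawn is `C[N:5]([SiH3:8])[C:4](C(F)F)=[O:1]>>C/[N:5]=[C:4](\C(F)F)[O:1][SiH3:8]`. As drawn, from left to right, this step is a 1,3-shift of a silyl group from nitrogen to oxygen. The reactant is a silylated amide of difluoroacetic acid. The product is a silyl imidate, with a carbon-nitrogen double bond and silicon on oxygen. Si8-O1 is the new bond on the product side, and Si8-N5 is lost. N5-C4 rises to a double bond, and C4-O1 drops to a single bond. In the product, N5 has two neighbours, C4 and the methyl carbon, and O1 has two, C4 and Si8. Electronic energies in the gas phase are used throughout; one set of geometries, optimised at B3LYP-D3(BJ)/def2-SVP, serves both levels; reaction energies are differences between the reactant and the product, each at its lowest located minimum. This step's reaction energy reads 6.2 kcal/mol at B3LYP-D3(BJ)/def2-SVP and 4.2 kcal/mol at ωB97M-V/def2-TZVP: the reaction energy shifts by -2.0 kcal/mol. Over 198 counted steps of this class, the median shift is -1.7 kcal/mol and eight of ten fall between -2.9 kcal/mol and -1.3 kcal/mol; among those counted, this step lies inside that span. With a further step of this class in hand, take 1.7 kcal/mol off the value at B3LYP-D3(BJ)/def2-SVP, and the result estimates that step's reaction energy at ωB97M-V/def2-TZVP, usually to within 1.2 kcal/mol (how far that span reaches from its median); it is the shift's spread that the margin measures: how near either level comes to the true value is another matter. For this step the rule yields 6.2 kcal/mol less 1.7 kcal/mol, that is 4.5 kcal/mol; at ωB97M-V/def2-TZVP the calculation gives 4.2 kcal/mol; the two values lie 0.3 kcal/mol apart, inside the margin.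

How often such an estimate holds was counted on some computed cases of the class; for further cases it may hold less often.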